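`[CH:7]#[N+:2][O-:5].C[C:9](c1ncco1)=[S:8]>>C[C@@:9]1(c2ncco2)[O:5][N:2]=[CH:7][S:8]1`

`Cl[C:7]#[N+:2][O-:5].C[C:9](c1ncco1)=[S:8]>>C[C@:9]1(c2ncco2)[O:5][N:2]=[C:7](Cl)[S:8]1`

One class holds both reactions shown: taken from left to right as drawn, either one is a 1,3-dipolar cycloaddition of a nitrile oxide to a thiocarbonyl group.

The single change between the two structures is the group on C7: a hydrogen atom in the hydrogen member, a chlorine atom in the chloro member. The left-hand side of each reaction holds two separate molecules. One is the nitrile oxide, a chain of C7, N2 and O5 with a triple bond C7-N2, a positive formal charge on N2 and a negative formal charge on O5. The other is a thiocarbonyl compound in which C9 carries a methyl group and an oxazole ring and is double-bonded to S8. The right-hand side of each reaction holds one molecule with a new five-membered ring of C9, O5, N2, C7 and S8. Two bonds form, C7-S8 and O5-C9, and neither exists on the left-hand side. No bond is broken outright: C7-N2 drops to a double bond, S8-C9 drops to a single bond, and both formal charges are gone. The changed group sits directly on an atom whose bonds change, on both sides: on the left-hand side on the carbon end of the nitrile oxide, on the right-hand side on the ring carbon between N2 and S8.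

The structures of reactants and products were optimised once, in the gas phase, and both media use them; what is compared throughout is the electronic reaction energy at B3LYP-D3(BJ)/def2-SVP; for both members the reaction energy is taken between the separate, relaxed molecules of the two sides, right-hand side less left-hand side; lower means further towards the negative; at 1.0 kcal/mol or less apart, two reaction energies are too close to call. Taken in the gas phase, the reaction energy is -35.1 kcal/mol in the hydrogen member's case and -43.1 kcal/mol in the chloro member's; the two differ by 8.0 kcal/mol, with the chloro member the lower. In a conductor-like polarizable continuum model of toluene the hydrogen member shows a reaction energy of -34.1 kcal/mol, the chloro member one of -41.9 kcal/mol; the chloro member's reaction energy is the lower of the two, by 7.8 kcal/mol. The chloro member's reaction energy less the hydrogen member's equals the energy of an exchange on paper, in which the chloro member's reaction runs forwards and the hydrogen member's backwards. The step from the gas phase to the conductor-like model of toluene changes the reaction energy of the hydrogen member by +1.0 kcal/mol and that of the chloro member by +1.2 kcal/mol; the difference was -8.0 kcal/mol and becomes -7.8 kcal/mol: a change of 0.2 kcal/mol. The count for this class covers 83 pairs built from 59 reactions: the median shift of a reaction energy is 1.0 kcal/mol in size, the median change of a difference 0.1 kcal/mol; eight in ten differences change by 0.5 kcal/mol or less; 55 pairs can be ranked in the gas phase, and in the conductor-like model of toluene the ranking is unchanged in 53, reversed in none and lost, as too close, in 2; this pair was itself counted. For one more pair from the class, estimate the difference in the conductor-like model of toluene by the one in the gas phase; eight times out of ten the two lie within 0.5 kcal/mol; the lower member stays the lower in 53 of 55 pairs that can be ranked; the 0.1 kcal/mol of a difference compares with 1.0 kcal/mol for a reaction energy on its own: at least double; what is measured is the change of medium, not the error of the continuum model. This pair's own difference changes by 0.2 kcal/mol between the two settings, within the rule's 0.5 kcal/mol; the ranking is the same both times: the chloro member lies lower in the gas phase and in the conductor-like model of toluene.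

How often such an estimate holds was counted on some computed cases of the class; for further cases it may hold less often.

On the same geometries the more reliable ωB97M-V/def2-TZVP gives gas-phase reaction energies of -43.5 kcal/mol for the hydrogen member and -52.8 kcal/mol for the chloro member.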